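`C1=CC[C@@]2(CC(C[C@]2(C1)O)[N:1]1CCCCC1)O.C=C[CH2:7][Br:3]`

Student: What is "the barrier" of this step, when one saddle point seems to carry several numbers?

Tutor: Two bonds are at stake, N1-C7 and C7-Br3, in the reaction as drawn: `C1=CC[C@@]2(CC(C[C@]2(C1)O)[N:1]1CCCCC1)O.C=C[CH2:7][Br:3]>>[N+:1]1(C2C[C@@]3([C@](O)(CC=CC3)C2)O)(CCCCC1)[CH2:7]C=C.[Br-:3]`. N1-C7 forms and C7-Br3 breaks. In the allyl bromide, C7 is the methylene carbon bonded to Br3. In the product, N1 carries four bonds to carbon and a formal positive charge, and bromide stands apart as the anion. The carbon-carbon double bonds and the two hydroxyl groups appear unchanged on both sides.

In kind, the step is an SN2 attack on an alkyl halide by a tertiary amine.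

How high does the saddle point stand? Does that height change with the kind of energy, and with the zero of the count?

A number needs a convention: energies are gas-phase electronic energy, measured from the isolated molecules, if nothing else is said. OrbMol v2 (a neural network potential) yielded the geometries and energies. The step has a barrier that comes to 22.3 kcal/mol above the isolated molecules, in electronic energy. The path started from one starting conformer.

Now leave bare electronic energy and turn to free energy. In the treatment after Grimme, each vibration's entropy lies between that of a harmonic oscillator and that of a free rotor, the softer the vibration the closer to the rotor, while zero-point energy and enthalpy stay harmonic. The same saddle point then has a barrier that comes to 37.5 kcal/mol above the isolated molecules, in free energy (298 K and 1 atm, low modes after Grimme). Set beside the number we began with, the barrier from the separate molecules grows by 15.2 kcal/mol as free energy takes the place of electronic energy.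

From where is the barrier counted? Two partners offer two zeros, and the separated molecules are one of them. Back in electronic energy, the other zero gives a barrier that comes to 29.0 kcal/mol above the complex of the two partners, in electronic energy. Put as a gap between the two zeros, the electronic barrier is 6.7 kcal/mol higher from the two partners' complex than from the separated molecules. In free energy, the same zero gives a barrier that comes to 31.3 kcal/mol above the two partners' complex, in free energy. The potential aims to copy ωB97M-V/def2-TZVPD.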